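What could the forecaster see, and what could it not? It had the two structures, the bonds that change, the level and the medium, and it had no number from the calculation. The reaction as drawn is `[H]/[N:9]=[C:5](/[C:3](O)=[CH:4]\C)[N:6](C)C>>C[CH:4]([C:3](O)=[C:5]=[NH:9])[N:6](C)C`. In the structure on the left, N6 carries two methyl groups and is bonded to C5. C5 also carries C3 and N9, C3 bears a hydroxy group and a double bond to C4, and C4 bears a methyl group. In the structure on the right, N6 is bonded to C4, and C5 stands between C3 and N9 in a cumulated chain. N6-C4 forms and N6-C5 breaks, while C3-C4 drops to a single bond and C5-C3 rises to a double bond. C5-N9 is drawn double on both sides.

What has to be known before anyone can estimate a cost? The first question is how firmly N6 is bound where it starts. The forecaster reasoned that N6 would donate its lone pair into the C5-N9 double bond and that N6-C5 would therefore be strong. It judged that C4 would be electron-rich and would invite no nitrogen. The forecaster argued that the product would trade a conjugated arrangement for a cumulated one and that the step should be strongly endothermic. It inferred that the transition state should be late and should resemble the product. The forecaster pictured a four-membered cyclic arrangement of N6, C5, C3 and C4 and thought that this arrangement would offer no favourable orbital route. It concluded that the barrier would be very high. It expected both N6-C4 and N6-C5 to be long at the saddle point.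

Those are the claims, and each one needs a number behind it. An energy means nothing until its terms are fixed: barriers are counted from the minimum at the reactant end of the path; unless something else is named they are given in electronic energy, in the gas phase, at ωB97M-V/def2-TZVP//B3LYP-D3(BJ)/def2-SVP. How high is the climb? The calculation gives a barrier in electronic energy above the minimum at the reactant end of the path at ωB97M-V/def2-TZVP//B3LYP-D3(BJ)/def2-SVP in the gas phase that comes to 69.6 kcal/mol. The blind forecast of 50.0 kcal/mol for the barrier in electronic energy above the minimum at the reactant end of the path at ωB97M-V/def2-TZVP//B3LYP-D3(BJ)/def2-SVP in the gas phase came out 19.6 kcal/mol too low. And what is the balance of the whole step? It carries a reaction energy of 31.2 kcal/mol in electronic energy between the minima at the two ends of the path at ωB97M-V/def2-TZVP//B3LYP-D3(BJ)/def2-SVP in the gas phase.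

Is the structure at the top a genuine saddle point, and what moves there? The optimised geometry has a single imaginary frequency of 623i cm-1. Of the stretching of the two forming and breaking bonds in the imaginary mode, N6-C4 makes up 97%.

Next comes the new bond, and the question is how long it is at the top of the climb. The calculation puts N6-C4 at 1.88 Å at the transition state. The forecast of 2.00 Å for N6-C4 came out 0.12 Å too long, which counts as a hit. The same question goes to the bond that breaks, and here the starting length is needed as well. The optimised structures have N6-C5 at 1.38 Å at the reactant end of the path and N6-C5 at 1.53 Å at the transition state. The forecast of 2.10 Å for N6-C5 came out 0.57 Å too long.

Can two different bonds be compared by length alone? A common measure is safer: the bond orders are of Wiberg's kind, in the IAO basis and the charges are IAO charges, at B3LYP-D3(BJ)/def2-SVP. The two nitrogen bonds carry a bond order of 0.57 for N6-C4 at the transition state and a bond order of 0.84 for N6-C5. The remaining three bonds show a bond order of 1.18 for C3-C4, a bond order of 1.34 for C5-C3 and a bond order of 1.61 for C5-N9.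

What about the charges on the atoms involved? The carbon that receives the nitrogen shows -0.20 e on C4 at the reactant end of the path and 0.02 e on C4 at the transition state. The nitrogen itself shows -0.18 e on N6 at the reactant end of the path and -0.07 e on N6 at the transition state. The carbon it leaves shows 0.23 e on C5 at the reactant end of the path and 0.15 e on C5 at the transition state.

How far has each nitrogen bond come? N6-C4 has made 56% of its change in bond order, and N6-C5 has made 27% of its change in bond order. The two forming and breaking bonds have made 41% of their change in bond order on average. What shape does the path take? The path runs in two stages through a single transition state, with no minimum between them. At the transition state, N6-C5 is less advanced than N6-C4. As to its place along the path, the blind forecast that the transition state would be late does not hold: the saddle point is central.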